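What has to happen to the bonds in `CC[C:2]1=[CH:8][CH2:1]S[CH2:3]1>>CC[c:2]1[cH:8][cH:1]s[cH:3]1.[H][H]`, and what barrier does the step have?

One bond has to form, H1-H3, and two have to break, H1-C1 and C3-H3. As drawn, from left to right, this step is a loss of dihydrogen from a five-membered ring (a 1,4-elimination across the ring).

Let us read the structures slowly, starting on the left. The reactant is a dihydrothiophene, a five-membered ring of four carbon atoms and one sulfur atom. Walk round the ring and you meet C2, C8, C1, the sulfur atom, C3, and then C2 again. The ring has one double bond, between C2 and C8.

Now look at what each ring carbon bears. C1 and C3 are the two carbons bonded to sulfur, and both are methylene carbons: C1 carries H1 and a second hydrogen, and C3 carries H3 and a second hydrogen. C8 carries one hydrogen, which it keeps. C2 carries the ethyl group and no hydrogen, and the ethyl group stays there. The two departing hydrogens therefore start on different carbons, with the sulfur atom between those carbons on one side of the ring and C8 and C2 on the other. No atom on either side of the reaction has a formal charge, and one molecule gives two.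

The ring bonds between the carbons change as well. C1-C8 rises to a double bond, C2-C3 rises to a double bond, and C8-C2 drops to a single bond.

What is new on the right is the thiophene ring with its two double bonds, in which C1 and C3 now bear one hydrogen each, and a molecule of dihydrogen made from H1 and H3.

Geometries from B3LYP-D3(BJ)/def2-SVP; on them electronic energies in the gas phase, barriers from the reactant at its lowest located minimum. 63.1 kcal/mol at B3LYP/def2-SVP, 60.9 kcal/mol at B3LYP-D3(BJ)/def2-SVP: this step's barrier moves by -2.2 kcal/mol between the two. That move has a median of -1.5 kcal/mol in its class (149 steps computed alike) and runs from -2.1 kcal/mol to -0.9 kcal/mol in eight of ten: this step lies under the lower end of that span. In eight of ten or more of these steps the class's median, added to the barrier at B3LYP/def2-SVP, gave the barrier at B3LYP-D3(BJ)/def2-SVP to within 0.6 kcal/mol: on a next step of the class computed alike allow for that much. For this step the sum did not come within the allowance: 61.6 kcal/mol, 0.7 kcal/mol from its barrier at B3LYP-D3(BJ)/def2-SVP.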